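What the forecaster had in front of it were the drawn structures, the bonds that change, the level and the medium; it had no number from the calculation, no energy and no length. The drawn step is `COC(=O)C(C)(C)[S:1]C.FC(F)(F)[C:6](=[O:8])[O:5][OH:9]>>COC(=O)C(C)(C)[S@@:1](C)=[O:9].FC(F)(F)[C:6]([OH:8])=[O:5]`. As drawn, from left to right, this step is an oxidation of a sulfide or thiophene at sulfur by a peracid. The barrier is computed for the neutral sulfide and the neutral peracid in the gas phase, so it gives no rate, and this step alone does not show how a sulfide compares with its sulfoxide. In the drawing, partner A is `COC(=O)C(C)(C)[S:1]C`, which bears S1, and partner B is `[O:8]=[C:6]([O:5][OH:9])C(F)(F)F`, which bears H9, O5, C6, O8 and O9.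

Read the drawing from left to right. S1 is bound to a methyl group and to a carbon that bears two further methyl groups and the ester group. In partner B, O9 carries H9 and is joined to O5, and O5 is joined to C6. C6 also carries O8 as its carbonyl oxygen, along with the trifluoromethyl group. Two bonds form, S1-O9 and H9-O8, and two break, O9-H9 and O9-O5. On the right of the arrow O9 is doubly bound to sulfur and the former H9 is on O8. The two oxygens of the acid have swapped roles: C6-O8 drops to a single bond and O5-C6 rises to a double bond.

From these structures the forecaster reasoned that the lone pair on S1 would attack O9 along the axis of the weak oxygen-oxygen bond. It reasoned that this bond would come apart toward O5 as sulfur bonded to O9, and that H9 would shift onto O8 in the same move. The trifluoromethyl group should make the peracid strongly electrophilic and should stabilise the departing fragment. That should lower the barrier against an ordinary alkyl peracid. The ester group should dampen the nucleophilicity of sulfur slightly, but sulfur should stay reactive. The forecaster expected a strongly exothermic step. It argued that such a step should have an early transition state. There the oxygen-oxygen bond should be partly stretched and the sulfur-oxygen bond should still be long. The proton should still be bound to O9 with that bond slightly stretched, and its distance to O8 should have shortened. From all this the forecaster inferred one figure for the barrier and one for each of those two proton distances.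

Now to the calculation. Here the level is B3LYP-D3(BJ)/def2-TZVP//B3LYP-D3(BJ)/def2-SVP in the gas phase, energies are told in enthalpy and a barrier is measured from the separated molecules, save where something else is named. Across the whole step it gives a -47.7 kcal/mol reaction energy at B3LYP-D3(BJ)/def2-TZVP//B3LYP-D3(BJ)/def2-SVP in the gas phase, in enthalpy, between the separate, relaxed molecules of the two sides. The climb to the saddle point comes out as a barrier of 6.4 kcal/mol at B3LYP-D3(BJ)/def2-TZVP//B3LYP-D3(BJ)/def2-SVP in the gas phase, in enthalpy, above the complex of the two partners. The same saddle point has a barrier of -1.9 kcal/mol at B3LYP-D3(BJ)/def2-TZVP//B3LYP-D3(BJ)/def2-SVP in the gas phase, in enthalpy, above the separated molecules. The blind forecast of 8.5 kcal/mol for the barrier in enthalpy above the separated molecules at B3LYP-D3(BJ)/def2-TZVP//B3LYP-D3(BJ)/def2-SVP in the gas phase was 10.4 kcal/mol too high. The minus sign means that the saddle point lies below the separated molecules, which first bind to a complex 8.3 kcal/mol below them.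

What does reaching that saddle point cost each molecule? The electronic distortion energy of partner A at B3LYP-D3(BJ)/def2-SVP in the gas phase, 1.3 kcal/mol, is smaller than that of partner B, 13.8 kcal/mol. Against that cost stands an electronic interaction energy of -20.9 kcal/mol between the two distorted partners at the transition state at B3LYP-D3(BJ)/def2-SVP in the gas phase. For the frontier orbitals, the gap from the HOMO of partner A to the LUMO of partner B at B3LYP-D3(BJ)/def2-SVP, 4.4 eV, is smaller than the gap from the HOMO of partner B to the LUMO of partner A at B3LYP-D3(BJ)/def2-SVP, 8.5 eV.

Next, the proton's own bond, which has an O9-H9 distance of 1.00 Å at the reactant end of the path and an O9-H9 distance of 0.99 Å at the transition state. The forecast of 1.02 Å for O9-H9 was 0.03 Å too long, which counts as a hit. The receiving side has an H9-O8 distance of 1.02 Å at the product end of the path and an H9-O8 distance of 1.86 Å at the transition state. The forecast of 1.62 Å for H9-O8 was 0.24 Å too short. Sulfur and the transferred oxygen have an S1-O9 distance of 2.35 Å and an S1-O9 distance of 1.54 Å at the product end of the path. The peroxide link has an O9-O5 distance of 1.43 Å at the reactant end of the path and an O9-O5 distance of 1.69 Å at the transition state.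

How far has each bond come at this point? Charges are IAO charges and bond orders are Wiberg bond orders in the IAO basis, at B3LYP-D3(BJ)/def2-SVP. The two bonds around the transferred oxygen have a bond order of 0.31 for S1-O9 at the transition state and a bond order of 0.64 for O9-O5. The two bonds to the proton have a bond order of 0.77 for O9-H9 and a bond order of 0.07 for H9-O8. Around the transferred oxygen, S1-O9 has covered 24% of the way to its product bond order, and O9-O5 has covered 34% of the way to its product bond order. For the proton's two bonds, O9-H9 has covered -7% of the way to its product bond order, and H9-O8 has covered 8% of the way to its product bond order. As for the sequence, along the path the bonds change in one stage, and along the path S1-O9 changes before H9-O8. On average the four forming and breaking bonds stand at 15% of their change in bond order at the transition state. The blind forecast that the transition state would be early holds: this is an early transition state.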